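What can be trusted before any calculation is the drawing itself: `[CH:5]#[N+:1][NH-:7].CCO[C:3]1=[CH:8]CCC1>>CCO[C@@:3]12CCC[C@@H:8]1[CH:5]=[N:1][NH:7]2`. On the left, C5 carries one hydrogen and is triple-bonded to N1, which bears the positive charge. N1 is joined to N7, which carries one hydrogen and the negative charge. In the other partner, `CCO[C:3]1=[CH:8]CCC1`, an ethoxy group sits on C3, and C3 is double-bonded to C8, which carries one hydrogen. That molecule holds a carbon ring of five atoms.

As drawn, from left to right, this step is a 1,3-dipolar cycloaddition of a nitrile imine to an alkene.

The drawing also says which bonds have to change. C5-C8 forms, N7-C3 forms, and C8-C3 drops to a single bond. C5-N1, drawn triple on the left, is drawn double on the right. The atoms C5, N1, N7, C3 and C8 now make up a new ring of five. The drawing stops there, since it holds no energy.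

What has to be known before anyone quotes a barrier for this step? How high does the saddle point lie, and above which starting point? Does that height stay put when the same structures are assessed at another level of theory? And what happens to it once a surrounding medium enters?

Any number needs its terms stated: unless the sentence names something else, read every energy as electronic energy at ωB97M-V/def2-TZVP on geometries from B3LYP-D3(BJ)/def2-SVP in the gas phase and every barrier as measured from the separated molecules. The calculation gives this step a barrier of 9.3 kcal/mol in electronic energy above the separated molecules at ωB97M-V/def2-TZVP//B3LYP-D3(BJ)/def2-SVP in the gas phase.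

A sceptic asks at once where that count begins. The reactant end of the path is a minimum of its own, the complex of the two partners. Counted from that complex, the step has a barrier of 14.0 kcal/mol in electronic energy above the complex of the two partners at ωB97M-V/def2-TZVP//B3LYP-D3(BJ)/def2-SVP in the gas phase. How far apart do the two zeros lie at the level of the geometries? Counted from the complex of the two partners the barrier in electronic energy at B3LYP-D3(BJ)/def2-SVP in the gas phase is 8.0 kcal/mol higher than counted from the separated molecules. One caution: in a basis of this size each partner borrows the other's basis functions once the two are close, which lowers the complex and the transition state by a few kcal/mol against the separated molecules (basis-set superposition).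

The next thing to test is the level of theory, with the structures held fixed and only the energy evaluated anew. Keeping the structures of the saddle point and of the minima on both sides as B3LYP-D3(BJ)/def2-SVP gave them, the barrier in electronic energy above the separated molecules in the gas phase is 4.5 kcal/mol at B3LYP-D3(BJ)/def2-SVP, 10.5 kcal/mol at M06-2X/def2-TZVP, 7.8 kcal/mol at ωB97X-D/6-311+G(d,p), 10.4 kcal/mol at ωB97X-D/def2-TZVP and 9.3 kcal/mol at ωB97M-V/def2-TZVP.

How big is each shift against the level that produced the geometries? Going from B3LYP-D3(BJ)/def2-SVP to M06-2X/def2-TZVP//B3LYP-D3(BJ)/def2-SVP, in electronic energy in the gas phase, raises the barrier, counted from the separated molecules, by 6.0 kcal/mol. Likewise, going from B3LYP-D3(BJ)/def2-SVP to ωB97X-D/def2-TZVP//B3LYP-D3(BJ)/def2-SVP, in electronic energy in the gas phase, raises the barrier, counted from the separated molecules, by 5.9 kcal/mol. Next, going from B3LYP-D3(BJ)/def2-SVP to ωB97X-D/6-311+G(d,p)//B3LYP-D3(BJ)/def2-SVP, in electronic energy in the gas phase, raises the barrier, counted from the separated molecules, by 3.3 kcal/mol.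

One question remains open: what does a continuum medium do to the count? Three settings answer it, taken one at a time. First, going from the gas phase to a conductor-like polarizable continuum model of acetonitrile at B3LYP-D3(BJ)/def2-SVP, in electronic energy, raises the barrier, counted from the separated molecules, by 2.6 kcal/mol. Second, going from the gas phase to the SMD (solvation model based on density) continuum model of acetonitrile at B3LYP-D3(BJ)/def2-SVP, in electronic energy, raises the barrier, counted from the separated molecules, by 1.8 kcal/mol. Third, going from the gas phase to a conductor-like polarizable continuum model of toluene at B3LYP-D3(BJ)/def2-SVP, in electronic energy, raises the barrier, counted from the separated molecules, by 1.5 kcal/mol.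

Where does the step lead once the ring has closed?

The path ends with a -55.0 kcal/mol reaction energy in electronic energy between the minima at the two ends of the path at B3LYP-D3(BJ)/def2-SVP in the gas phase.

The same path has a -63.0 kcal/mol reaction energy in electronic energy between the minima at the two ends of the path at ωB97M-V/def2-TZVP//B3LYP-D3(BJ)/def2-SVP in the gas phase.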